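Which bonds have to be made and which broken in `Fc1cc(F)cc([C:8]([CH:3]=[C:1]=[O:5])=[O:6])c1.C[C:7](C(F)(F)F)=[O:2]>>C[C@@:7]1(C(F)(F)F)[O:6][C:8](c2cc(F)cc(F)c2)=[CH:3][C:1](=[O:5])[O:2]1`? Two bonds form, O6-C7 and C1-O2, and you will find no bond that breaks outright: every other change is a change of order. Read the left side atom by atom. In the ketene partner, C1 stands between C3 and O5 and carries a double bond to each of them. C3 bears the one hydrogen of the chain and is joined by a single bond to C8. C8 is a carbonyl carbon: it holds O6 by a double bond and also carries the aryl ring with its two fluorines. The other partner is a ketone: C7 holds O2 by a double bond, and its two remaining substituents are a methyl group and a trifluoromethyl group.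

What do the two new bonds do? Take the chain O6, C8, C3, C1: four atoms, with an oxygen at one end and the ketene carbon at the other. Now take the two atoms C7 and O2. O6 links to C7 and O2 links to C1, so both ends of the chain are tied to the ketone's two atoms and a six-membered ring closes in `C[C@:7]1(C(F)(F)F)[O:2][C:1](=[O:5])[CH:3]=[C:8](c2cc(F)cc(F)c2)[O:6]1`. Walk around that ring bond by bond. O6-C8 drops to a single bond. C8-C3 rises to a double bond. C3-C1 drops to a single bond. C7-O2 drops to a single bond. And O5-C1? You see it drawn as a double bond on both sides. C7 now carries two ring oxygens, O6 and O2, beside the methyl and trifluoromethyl groups: four different substituents, and the product is drawn with one configuration at that carbon. C8 keeps the aryl ring, and C3 keeps its hydrogen. All of these changes belong to this one step, and you now have its structures in front of you.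

Each number in a solvent rests on single points at the gas-phase geometries, in electronic energy at B3LYP-D3(BJ)/def2-SVP, and is set against the gas phase; the barrier is counted from the complex of the two partners; up to 0.5 kcal/mol counts as about the same. For this saddle point the calculation finds a barrier of 8.5 kcal/mol in the gas phase. In acetonitrile the conductor-like model raises the barrier by 0.7 kcal/mol and SMD raises it by 0.2 kcal/mol: the second counts as about the same as in the gas phase. In toluene the conductor-like model raises the barrier by 0.4 kcal/mol and SMD raises it by 0.1 kcal/mol: both count as about the same as in the gas phase. Acetonitrile and toluene leave the barrier about where the other does, 0.3 kcal/mol apart, both in the conductor-like model. Charges are IAO charges. The labelled atoms are O6 and C8 of the carbonyl group on the aryl ring, C3, C1 and O5 of the ketene unit, and C7 and O2 of the ketone; at them O6-C7 and C1-O2 form, C8-C3 rises to a double bond, and O6-C8, C3-C1 and C7-O2 each drop to a single bond. Signs aside, the labelled atoms bear about as much charge at the transition state as at the reactant end of the path. Of every 100 steps computed alike whose labelled atoms bear about as much charge, signs aside, at the transition state, acetonitrile in the conductor-like model lowers the barrier in 47, leaves it about the same in 35 and raises it in 18: this step is one of the 18 with the higher barrier; in SMD acetonitrile leaves this step's barrier about the same.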